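Start with the groups that sit on or next to the reacting atoms, and read them off the reaction as drawn: `O=c1o[cH:9][cH:7][cH:1][cH:6]1.COC[C:3](C(=O)OC)=[CH2:8]>>COC[C@:3]1(C(=O)OC)[C@@H:6]2C(=O)O[C@@H:9]([CH:7]=[CH:1]2)[CH2:8]1`. As drawn, from left to right, this step is a Diels-Alder reaction of a 2-pyrone with an alkene.

What do you see in the pyrone `O=c1o[cH:9][cH:7][cH:1][cH:6]1`? It is a six-membered ring of five carbons and one oxygen, and that ring oxygen is bonded to the carbonyl carbon of a lactone. C9 stands next to the ring oxygen and bears one hydrogen. C6 stands on the other side of the carbonyl carbon, and it bears one hydrogen too. C7 and C1 lie between these two atoms, each with its own hydrogen. Written with localised bonds, the ring has double bonds at C7-C9 and C6-C1, linked through C1-C7.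

And the alkene `COC[C:3](C(=O)OC)=[CH2:8]`? Its double bond is C3-C8. C8 is a bare methylene end. C3 carries no hydrogen: it bears a methoxymethyl group and a methyl ester group.

Which atoms meet? C6 bonds to C3, the carbon with the two groups, and C9 bonds to the methylene end. C6-C3 forms and C9-C8 forms. C3-C8 drops to a single bond, C7-C9 drops to a single bond, C6-C1 drops to a single bond, and C1-C7 rises to a double bond.

What is new in the product `COC[C@@:3]1(C(=O)OC)[CH2:8][C@@H:9]2[CH:7]=[CH:1][C@H:6]1C(=O)O2`? It holds a new six-membered carbon ring through C6, C3, C8, C9, C7 and C1, and the lactone spans that ring as a bridge from C6 to C9. C3 is now a quaternary carbon.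

Geometries from B3LYP-D3(BJ)/def2-SVP; on them electronic energies in the gas phase, barriers from the separated molecules. 16.5 kcal/mol at M06-2X/def2-TZVP, 16.5 kcal/mol at ωB97M-V/def2-TZVP: this step's barrier moves by 0.0 kcal/mol between the two. In its class, 31 steps computed alike, the same change comes to 0.0 kcal/mol in the median and to between -0.4 kcal/mol and +0.5 kcal/mol in eight of ten: this step lies inside that span. Between M06-2X/def2-TZVP and ωB97M-V/def2-TZVP the class's median move is small, 0.0 kcal/mol: on a next step of this class computed alike it is the allowance that counts: 0.5 kcal/mol around the barrier at M06-2X/def2-TZVP with the median added, as in eight of ten or more of these steps. Held against this step: the sum, 16.5 kcal/mol, lies 0.0 kcal/mol from the barrier at ωB97M-V/def2-TZVP, 16.5 kcal/mol: inside the allowance.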